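The ring in which the bonds change has four atoms at the saddle point of this step, `C[C:1](C)([C:4]#[CH:8])[OH:2]>>C[C:1](C)=[C:4]=[CH:8][OH:2]`: C1, C4, C8 and O2. The bonds that change in this step: a carbon-oxygen bond forms, a carbon-oxygen bond breaks, a carbon-carbon single bond becomes a double bond and a carbon-carbon triple bond becomes a double bond; the members of its class, steps that start from one molecule, drawn from two public data sets and recomputed here, share this pattern. In the steps of one class the same bonds change and the same ones share an atom; the members have at most 8 non-hydrogen atoms.

What is the starting molecule? It is a tertiary alcohol that carries a terminal alkyne. C1 bears two methyl groups, the hydroxyl oxygen O2 and the alkyne carbon C4. C4 is joined to C8 by the triple bond, and C8 bears one hydrogen at the open end of the chain.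

Which bonds change, and between which atoms? O2 is bonded to C1 in the reactant and to C8 in the product, two bonds away along the carbon chain. The C1-O2 bond breaks and the O2-C8 bond forms. C4-C8 drops to a double bond, and C1-C4 rises to a double bond.

What is new in the product? It is an allene with a hydroxyl group at one end. The chain of C1, C4 and C8 holds two double bonds that share C4. C1 bears the two methyl groups and one double bond, C4 bears two double bonds, and C8 bears the hydroxyl oxygen O2, one hydrogen and one double bond.

In this class one molecule passes through the saddle point; its barriers here are measured from the minimum at the reactant end of the path, at B3LYP-D3(BJ)/def2-SVP, gas phase, on that level's own geometries and harmonic frequencies. A barrier with zero-point energy is the electronic barrier plus the change in the energy that vibrations retain at absolute zero. This step's barrier is 63.4 kcal/mol in electronic energy and 61.9 kcal/mol with zero-point energy: a correction of -1.5 kcal/mol. Among 33 steps of this class the correction runs from -2.1 kcal/mol to -1.5 kcal/mol in four cases of five, with -1.7 kcal/mol as its median; the step told here lies at the upper end of that range. With 1.7 kcal/mol taken off, the electronic barrier met the barrier with zero-point energy within 0.4 kcal/mol in at least four of five counted steps; the same serves for a further step of the class. Checked on this step itself: 61.7 kcal/mol from the rule, 61.9 kcal/mol from the calculation, a distance of 0.2 kcal/mol, inside the margin.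

How often such an estimate holds was counted on some computed cases of the class; for further cases it may hold less often.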